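On seeing `[H]/N=[c:9]1/[o:8][cH:4]n[n:6]1C`, the forecaster thought of a ring contraction joined to a fragmentation. The drawn structures say what has to happen. The reactant is a five-membered ring in which C9 carries the exocyclic imino group and is bonded to both O8 and N6, while N6 carries the methyl group and C4 sits between O8 and the other ring nitrogen. The whole change reads `[H]/N=[c:9]1/[o:8][cH:4]n[n:6]1C>>C[N:6]1N=[CH:4]1.N=[C:9]=[O:8]`. In the products, C9 and O8 leave with the imino nitrogen as `N=[C:9]=[O:8]`, and N6, its neighbouring nitrogen and C4 remain as the three-membered ring of `C[N:6]1[CH:4]=N1`. For that, N6-C4 forms, and both C4-O8 and N6-C9 break.

The forecaster reasoned that the departing fragment would be a well stabilised cumulated unit. It reasoned that the imino group on C9 should help the cleavage at that carbon. The forecaster judged the small ring to be a very high-lying product with an unfavourable electron count. It thought that the conjugated reactant would have no urge to come apart. The forecaster concluded that the saddle point should be late and product-like, with the new bond largely made and the two old ones largely gone. The forming contact was expected to stand only somewhat beyond a normal single bond, and the breaking bond from N6 to C9 was expected to be well stretched. The barrier, the forecaster argued, would have to exceed the cost of reaching the products, and it guessed a value on that reasoning.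

Now the optimised saddle point, where the reacting atoms N6, C4, O8 and C9 form a ring of four atoms. It is characterised by a single imaginary frequency of 684i cm-1, and N6-C4 makes up 85% of the stretching of the three forming and breaking bonds in the imaginary mode. The geometry comes next, beginning with the new bond. The calculation finds N6-C4 measuring 1.67 Å at the transition state, to be set beside N6-C4 measuring 1.40 Å at the product end of the path. The blind forecast of 1.70 Å for N6-C4 at the transition state is 0.03 Å longer than the calculated value and counts as a hit. The bond from the methyl-bearing nitrogen to the imino carbon starts with N6-C9 measuring 1.39 Å at the reactant end of the path, and the saddle point has N6-C9 measuring 1.43 Å at the transition state. On this distance, the forecast of 2.00 Å for N6-C9 is 0.57 Å longer than the calculated value. For the third bond the optimised structures show C4-O8 measuring 1.36 Å at the reactant end of the path and C4-O8 measuring 1.53 Å at the transition state.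

How far has each bond come in electronic terms? Here the bond orders are of Wiberg's kind, in the IAO basis and the charges are IAO charges, at B3LYP-D3(BJ)/def2-SVP. By this count N6-C4 has made 50% of its change in bond order at the transition state, whereas C4-O8 has made 31% of its change in bond order. For the remaining bond, N6-C9 has made 13% of its change in bond order. Over the set, the three forming and breaking bonds have made 31% of their change in bond order on average, and the computed structure has a synchronicity of 0.70 at the transition state. As for the sequence, along the path N6-C4 changes before C4-O8, and along the path C4-O8 changes before N6-C9. Regarding the course of the whole event, the path runs in two stages through a single transition state, with no minimum between them. The charges can be followed atom by atom. The ring carbon goes from C4 with a charge of 0.15 e at the reactant end of the path to C4 with a charge of 0.30 e at the transition state. The oxygen goes from O8 with a charge of -0.28 e at the reactant end of the path to O8 with a charge of -0.39 e at the transition state. This leads to the question of where the saddle point lies along the path. The blind forecast that the transition state would be late does not hold: this is an early transition state.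

The energies remain. By convention, what follows is electronic energy at ωB97M-V/def2-TZVP on geometries from B3LYP-D3(BJ)/def2-SVP in the gas phase wherever nothing else is named, with each barrier counted from the minimum at the reactant end of the path. The fragmentation carries a 48.5 kcal/mol reaction energy in electronic energy between the minima at the two ends of the path at ωB97M-V/def2-TZVP//B3LYP-D3(BJ)/def2-SVP in the gas phase. Two other functionals were applied to the same geometries. One of them yields an 86.1 kcal/mol barrier in electronic energy above the minimum at the reactant end of the path at B3LYP-D3(BJ)/def2-SVP in the gas phase. The other yields an 83.7 kcal/mol barrier in electronic energy above the minimum at the reactant end of the path at M06-2X/def2-TZVP//B3LYP-D3(BJ)/def2-SVP in the gas phase. The reference treatment assigns the step an 82.2 kcal/mol barrier in electronic energy above the minimum at the reactant end of the path at ωB97M-V/def2-TZVP//B3LYP-D3(BJ)/def2-SVP in the gas phase. With respect to the height of the climb, the blind forecast of 70.0 kcal/mol for the barrier in electronic energy above the minimum at the reactant end of the path at ωB97M-V/def2-TZVP//B3LYP-D3(BJ)/def2-SVP in the gas phase lies 12.2 kcal/mol under the calculated value.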